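What could the forecaster see, and what was hidden? It had the two drawn molecules, the product, the list of bonds that change, and the method to be used. It had no energy, no distance and no bond order. Before anything else the names need fixing: partner A is `CC[C:3]#[N+:8][O-:1]`, which bears O1, C3 and N8, and partner B is `O=C1C=CC(=O)[C:2](F)=[CH:6]1`, which bears C2 and C6. In the drawing C3-C2 forms and O1-C6 forms, so a five-membered ring closes onto the six-membered ring of partner B, with the fluorine left on C2.

From the structures alone the forecaster reasoned that the double bond between two carbonyl groups would be electron-poor and should welcome the carbon end of the dipole. It thought that the fluorine should pull density away and ease the reaction further. The forecaster argued that building a fully substituted fluorinated carbon and giving up conjugation in the ring would push the other way. On balance it expected an easy climb from a weakly bound complex. The forecaster also reasoned that the release of energy from two new single bonds should make the saddle point reactant-like, with both new bonds still long. It expected the carbon-carbon contact to be the shorter one and the carbon-oxygen contact the longer.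

What has to be known to start with? The geometry of the saddle point, where the reacting atoms form a ring of five atoms. How close have the two carbons come? The optimised structure has C3-C2 at 2.08 Å at the transition state, against C3-C2 at 1.52 Å at the product end of the path. On this distance, the blind forecast of 2.20 Å for C3-C2 at the transition state is 0.12 Å longer than the calculated value and counts as a hit. And the oxygen end? There the same structure shows O1-C6 at 2.20 Å, and the finished bond is O1-C6 at 1.45 Å at the product end of the path. The blind forecast of 2.45 Å for O1-C6 at the transition state is 0.25 Å longer than the calculated value.

Distances alone do not tell how much bonding exists, and a definition is needed for that: by bond order is meant the Wiberg bond order in the IAO basis, by charge the IAO charge, at B3LYP-D3(BJ)/def2-SVP. With it, the calculation finds C3-C2 with a bond order of 0.35 at the transition state and O1-C6 with a bond order of 0.28. The old multiple bonds can be asked the same question; they stand as C3-N8 with a bond order of 2.06 and C2-C6 with a bond order of 1.41. How far along is the whole event? Counted over both new bonds, the two forming bonds have made 34% of their change in bond order on average. As to where the saddle point lies, the blind forecast that the transition state would be early holds: the saddle point is early.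

Does charge pass between the molecules on the way? In the computed structure partner A has given up 0.09 e of charge at the transition state. Which orbitals lie close enough to carry that? The gap from the HOMO of partner B to the LUMO of partner A at B3LYP-D3(BJ)/def2-SVP, 8.3 eV, is larger than the gap from the HOMO of partner A to the LUMO of partner B at B3LYP-D3(BJ)/def2-SVP, 2.9 eV.

What remains is the energy, and a convention has to come before any value: the level is ωB97M-V/def2-TZVP//B3LYP-D3(BJ)/def2-SVP in the gas phase and the energies are given in electronic energy, unless something else is named; a barrier is counted from the complex of the two partners. What does the far end of the path look like? It comes out with a reaction energy of -29.8 kcal/mol in electronic energy between the minima at the two ends of the path at ωB97M-V/def2-TZVP//B3LYP-D3(BJ)/def2-SVP in the gas phase. How high is the climb? The saddle point stands at a barrier of 19.3 kcal/mol in electronic energy above the complex of the two partners at ωB97M-V/def2-TZVP//B3LYP-D3(BJ)/def2-SVP in the gas phase. For this height, the blind forecast of 13.0 kcal/mol for the barrier in electronic energy above the complex of the two partners at ωB97M-V/def2-TZVP//B3LYP-D3(BJ)/def2-SVP in the gas phase lies 6.3 kcal/mol under the calculated value.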